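`C=CC[N+:1](=[CH2:4])[O-:7].NC(=O)[CH:8]=[CH2:9]`

What does the group on N1 do to the barrier when a nitrone adds to acrylamide in a cycloaddition, and which other quantities change from member to member along with it?

Every nitrone has a methylene end, C4, double-bonded to N1, and an oxygen, O7, single-bonded to N1. As drawn, N1 is formally positive and O7 formally negative. The partner is `[CH2:9]=[CH:8]C(N)=O`, whose alkene carbon C8 bears the amide group and whose terminal carbon C9 bears only hydrogens. Written for the allyl member, the reaction is `C=CC[N+:1](=[CH2:4])[O-:7].NC(=O)[CH:8]=[CH2:9]>>C=CC[N:1]1[CH2:4][C@H:8](C(N)=O)[CH2:9][O:7]1`. C4-C8 and O7-C9 are the two new bonds, C4-N1 drops to a single bond, and C8-C9 drops to a single bond. The atoms N1, C4, C8, C9 and O7 make up the product ring of five atoms.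

The members differ only in the group on N1, an atom that forms no new bond but stands directly between C4 and O7. The four nitrones are `C=CC[N+:1](=[CH2:4])[O-:7]` with allyl, `[CH2:4]=[N+:1]([O-:7])C1CC1` with cyclopropyl, `[CH2:4]=[N+:1]([O-:7])c1ccccc1` with phenyl and `[CH2:4]=[N+:1]([O-:7])CC` with ethyl. As drawn, they fall into three groups. Allyl and ethyl join N1 through a methylene carbon, and allyl carries a carbon-carbon double bond beyond that carbon. Cyclopropyl joins N1 through a carbon of a three-membered ring. Phenyl joins N1 through a carbon of a six-membered ring of alternating double bonds.

From these structures the forecaster reasoned that the differences would come mainly from the electronics of the dipole. The forecaster reasoned that the ethyl group should give the lowest barrier because it would have nothing to lose on the way to the transition state. Allyl was expected to come just above ethyl because its distant double bond would pull electron density away weakly. The forecaster reasoned that cyclopropyl would come next because its bent bonds would overlap with the pi system and stabilise the starting dipole. That stabilisation should be partly forfeited once N1 pyramidalised at the transition state. The forecaster expected that phenyl would have the highest barrier because the full conjugation with the ring would be lost once N1 turned tetrahedral.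

For the energies that now follow, energies are given in electronic energy at ωB97M-V/def2-TZVP//B3LYP-D3(BJ)/def2-SVP in the gas phase, unless something else is named, and a barrier is counted from the separated molecules. Each member's transition state is the exo one; the endo paths are not compared here. On the ordering of the four members, the blind forecast that the barriers would rise in the order the ethyl member, the allyl member, the cyclopropyl member and the phenyl member does not hold: in rising order of the barrier in electronic energy above the separated molecules at ωB97M-V/def2-TZVP//B3LYP-D3(BJ)/def2-SVP in the gas phase: the phenyl member, 6.5 kcal/mol; the allyl member, 8.6 kcal/mol; the ethyl member, 9.9 kcal/mol, and the cyclopropyl member, 10.7 kcal/mol, about the same. In the calculation, the series covers a range of 4.2 kcal/mol between the lowest and the highest value of the barrier in electronic energy above the separated molecules at ωB97M-V/def2-TZVP//B3LYP-D3(BJ)/def2-SVP in the gas phase in the series.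

Does the reaction energy change from member to member along with the barrier?

In rising order of the reaction energy in electronic energy between the separate, relaxed molecules of the two sides at ωB97M-V/def2-TZVP//B3LYP-D3(BJ)/def2-SVP in the gas phase: the phenyl member, -38.8 kcal/mol; the cyclopropyl member, -35.9 kcal/mol, and the allyl member, -35.8 kcal/mol, and the ethyl member, -35.6 kcal/mol, about the same.

How far apart do C4 and C8 stand at the transition state?

In rising order of the length of C4-C8 at the transition state: the cyclopropyl member, 2.14 Å; the ethyl member, 2.21 Å, and the allyl member, 2.22 Å, and the phenyl member, 2.23 Å, about the same.

For the electronic description of these structures, the charges are IAO charges and the bond orders are of Wiberg's kind, in the IAO basis, at B3LYP-D3(BJ)/def2-SVP. How far have the two forming bonds come at the transition state? On average the two forming bonds stand at 39% of their change in bond order at the transition state of the allyl member, and on average the two forming bonds stand at 42% of their change in bond order at the transition state of the cyclopropyl member. For the remaining two members, on average the two forming bonds stand at 37% of their change in bond order at the transition state of the phenyl member, and on average the two forming bonds stand at 39% of their change in bond order at the transition state of the ethyl member.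

How evenly do the two forming bonds change? The calculation assigns a synchronicity of 0.96 at the transition state of the allyl member and a synchronicity of 0.98 at the transition state of the cyclopropyl member. Beside these stand a synchronicity of 0.98 at the transition state of the phenyl member and a synchronicity of 0.95 at the transition state of the ethyl member. Bond by bond, at the transition state of the allyl member, O7-C9 and C4-C8 are about equally far along, and at the transition state of the cyclopropyl member, O7-C9 and C4-C8 are about equally far along. Likewise, O7-C9 and C4-C8 are about equally far along at the transition state of the phenyl member, and O7-C9 and C4-C8 are about equally far along at the transition state of the ethyl member.

Where on the path does each transition state stand? The transition state of the allyl member is early, and the transition state of the cyclopropyl member is central. In the other two members, the transition state of the phenyl member is early, and the transition state of the ethyl member is early.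

Now the charges, beginning with the oxygen of the nitrone. The optimised structures carry a charge of -0.42 e on O7 at the transition state of the allyl member and a charge of -0.42 e on O7 at the transition state of the cyclopropyl member. Beside them stand a charge of -0.43 e on O7 at the transition state of the phenyl member and a charge of -0.42 e on O7 at the transition state of the ethyl member. The carbon that bears the amide group comes next, with a charge of -0.24 e on C8 at the transition state of the allyl member and a charge of -0.23 e on C8 at the transition state of the cyclopropyl member. Then come a charge of -0.23 e on C8 at the transition state of the phenyl member and a charge of -0.24 e on C8 at the transition state of the ethyl member.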